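`COC(=O)C[C:3]#[C:7][CH2:6][O:4][S@:1](C)=O>>COC(=O)C[C:3](=[C:7]=[CH2:6])[S:1](C)(=O)=[O:4]`

`C[S@@:1](=O)[O:4][CH2:6][C:7]#[C:3]c1cccc(Cl)c1>>C[S:1](=O)(=[O:4])[C:3](c1cccc(Cl)c1)=[C:7]=[CH2:6]`

The two reactions shown share their class: either one, taken from left to right as drawn, is a [2,3] rearrangement of a propargyl sulfinate to an allenyl sulfone.

Same core in the (methoxycarbonyl)methyl member and the 3-chlorophenyl member. On the left-hand side of each, a triple bond joins C3 and C7, C7 carries the methylene carbon C6, C6 is bonded to O4, and O4 is bonded to the sulfinyl sulfur S1, which also bears a methyl group and another oxygen. On the right-hand side of each, C3, C7 and C6 make a chain of two adjacent double bonds with a terminal methylene at C6, and C3 carries S1 as a sulfone sulfur. The new bond C3-S1 forms. C6-O4 breaks. C3-C7 drops to a double bond. C7-C6 rises to a double bond. O4-S1 rises to a double bond.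

The one group changed is the substituent on C3. The (methoxycarbonyl)methyl member has a methylene carbon bonded to C3, and the ester carbonyl carbon is attached to that methylene. The 3-chlorophenyl member has a ring carbon bonded to C3, with chlorine at the meta position of the ring. On both sides of both reactions, the group sits directly on C3, an atom whose bonds change.

At neither level is a structure relaxed again: reactants and products stand as optimised at B3LYP-D3(BJ)/def2-SVP; one definition serves both members: right-hand side less left-hand side, taken between the reactant and the product, each at its lowest located minimum; what is compared throughout is the electronic reaction energy in the gas phase; lower means more negative or less positive, and a lower member is named only where the two differ by more than 1.0 kcal/mol.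

The (methoxycarbonyl)methyl member's reaction energy at B3LYP-D3(BJ)/def2-SVP amounts to -1.4 kcal/mol, the 3-chlorophenyl member's to 1.5 kcal/mol; the difference comes to 2.9 kcal/mol, and the lower value belongs to the (methoxycarbonyl)methyl member.

The (methoxycarbonyl)methyl member has a reaction energy of -14.0 kcal/mol at ωB97M-V/def2-TZVP, the 3-chlorophenyl member one of -11.2 kcal/mol, so that the (methoxycarbonyl)methyl member lies 2.8 kcal/mol lower.

Subtracting the (methoxycarbonyl)methyl member's reaction energy from the 3-chlorophenyl member's gives the energy of a formal exchange: the 3-chlorophenyl member's reaction forwards, the (methoxycarbonyl)methyl member's backwards.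

On going from B3LYP-D3(BJ)/def2-SVP to ωB97M-V/def2-TZVP the reaction energy of the (methoxycarbonyl)methyl member shifts by -12.6 kcal/mol, the one of the 3-chlorophenyl member by -12.7 kcal/mol; that takes the difference from +2.9 kcal/mol to +2.8 kcal/mol: a change of 0.1 kcal/mol.

In this class, where 41 pairs of 35 reactions are counted, the median sizes are 12.5 kcal/mol for the shift of a reaction energy and 0.4 kcal/mol for the change of a difference; in eight pairs out of ten the change stays at 1.2 kcal/mol or less; 13 pairs can be ranked at B3LYP-D3(BJ)/def2-SVP, and at ωB97M-V/def2-TZVP the ranking is unchanged in 8, reversed in none and lost, as too close, in 5; this pair was itself counted for the class.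

If a further pair from the class is to be judged, estimate the difference at ωB97M-V/def2-TZVP by the one at B3LYP-D3(BJ)/def2-SVP; eight times out of ten the two lie within 1.2 kcal/mol; the lower member stays the lower in 8 of 13 pairs that can be ranked; one reaction energy alone shifts by 12.5 kcal/mol in the median, at least double the 0.4 kcal/mol of a difference; what is measured is the change of level, not the error of either level.

Carried over unchanged, this pair's difference would be off by 0.1 kcal/mol, within the 1.2 kcal/mol allowed; the (methoxycarbonyl)methyl member stays the lower member, at B3LYP-D3(BJ)/def2-SVP and at ωB97M-V/def2-TZVP.

How often such an estimate holds was counted on some computed cases of the class; for further cases it may hold less often.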